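`CCC[C:7]#[N+:9][S-:3].FC(F)[C:5]#[CH:4]`

C7-C4 and S3-C5 are the two bonds that have to be made in `CCC[C:7]#[N+:9][S-:3].FC(F)[C:5]#[CH:4]>>CCC[c:7]1[n:9][s:3][c:5](C(F)F)[cH:4]1`, and as drawn no bond has to be broken outright.

As drawn, from left to right, this step is a 1,3-dipolar cycloaddition of a nitrile sulfide to an alkyne.

What are the two molecules on the left? One is the nitrile sulfide, a chain of C7, N9 and S3. C7 and N9 share a triple bond, N9 carries a formal positive charge and S3 a formal negative charge. The other is the alkyne, with its triple bond between C4 and C5.

What sits at the reacting atoms? C7 bears a propyl chain. C4 is the terminal carbon of the alkyne and bears one hydrogen, and C5 bears the difluoromethyl group. S3 bears nothing beyond its bond to N9.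

Which end meets which? The hydrogen-bearing C4 joins C7, and C5, with its difluoromethyl group, joins S3.

What stands on the right? The product is one molecule, the isothiazole `CCC[c:7]1[cH:4][c:5](C(F)F)[s:3][n:9]1`, with a five-membered ring. Its ring runs from C7 through N9, S3, C5 and C4 back to C7.

What is gone from the left side? Both triple bonds are gone, and the atoms they joined are now linked by ring bonds. The formal charges on N9 and S3 are gone as well.

Reaction energies are differences between the separate, relaxed molecules of the two sides; the geometries come from B3LYP-D3(BJ)/def2-SVP and stay the same at both levels; the comparison is of electronic energies in the gas phase. The reaction energy of this step is -76.2 kcal/mol at B3LYP/def2-SVP, -83.5 kcal/mol at B3LYP-D3(BJ)/def2-SVP, a shift of -7.3 kcal/mol. Within the class, over 396 counted steps, the shift has its median at -8.8 kcal/mol; -10.6 kcal/mol to -7.0 kcal/mol holds eight of ten; this step, one of those counted, lies inside that span. As to a further step of the class, take 8.8 kcal/mol off the value at B3LYP/def2-SVP, and the result estimates that step's reaction energy at B3LYP-D3(BJ)/def2-SVP; 1.8 kcal/mol is the margin (how far that span reaches from its median); it is the shift's spread that the margin measures: how near either level comes to the true value is another matter. For this step the rule yields -76.2 kcal/mol less 8.8 kcal/mol, that is -85.0 kcal/mol, where B3LYP-D3(BJ)/def2-SVP gives -83.5 kcal/mol; the difference, 1.5 kcal/mol, is inside the margin.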